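Notes to self on this pair of cycloadditions. Start with what is drawn. The nitrile imine `[CH:3]#[N+:5][NH-:6]` is a three-atom chain: C3 bears one hydrogen and is triple-bonded to N5, N5 has the formal positive charge, and N6 bears one hydrogen and the formal negative charge. The alkene `[CH2:7]=[C:1](C)C(C)C` is lopsided: C1 carries a methyl group and an isopropyl group, while C7 is a bare methylene.

The fork is about which end meets which. The substituted carbon at nitrogen path is `[CH:3]#[N+:5][NH-:6].CC(C)[C:1](C)=[CH2:7]>>CC(C)[C@:1]1(C)[NH:6][N:5]=[CH:3][CH2:7]1`: C3-C7 and N6-C1 form, giving `CC(C)[C@@]1(C)CC=NN1`. The substituted carbon at carbon path is `[CH:3]#[N+:5][NH-:6].CC(C)[C:1](C)=[CH2:7]>>CC(C)[C@:1]1(C)[CH:3]=[N:5][NH:6][CH2:7]1`: C3-C1 and N6-C7 form, giving `CC(C)[C@:1]1(C)[CH:3]=[N:5][NH:6][CH2:7]1`. Either way two bonds form, C1-C7 drops to a single bond, C3-N5 drops to a double bond, and a five-membered ring results.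

Now the forecast from the structures alone. The forecaster reasoned that C3 would form its bond early and that N6 would close the ring later. The forecaster reasoned that this early bond should meet the alkene carbon carrying no alkyl groups. On the substituted carbon at nitrogen path C3 would reach the bare C7, and the two alkyl groups on C1 would sit near the nitrogen end. The forecaster expected those groups to cost little there. The forecaster argued that the alkyl groups would raise the electron density at C7, and it reasoned that this would make C7 the natural partner for C3. On the other path C3 would have to push into C1 between the methyl and the isopropyl group, with the polarity match inverted. The forecaster judged that the substituted carbon at nitrogen path would have the lower barrier, and it expected that the gap would be a clear one.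

Barriers are counted from the separated molecules; unless something else is named they are given in electronic energy, in the gas phase, at ωB97M-V/def2-TZVP//B3LYP-D3(BJ)/def2-SVP. On the order of the two barriers, the blind forecast that the substituted carbon at nitrogen path would have the lower barrier holds: the barrier in electronic energy above the separated molecules at ωB97M-V/def2-TZVP//B3LYP-D3(BJ)/def2-SVP in the gas phase on the substituted carbon at nitrogen path, 8.3 kcal/mol, is lower than that on the substituted carbon at carbon path, 10.7 kcal/mol. The blind forecast of 4.0 kcal/mol for the gap by which the substituted carbon at nitrogen path would lie below the other, both barriers taken in electronic energy above the separated molecules at ωB97M-V/def2-TZVP//B3LYP-D3(BJ)/def2-SVP in the gas phase, came out 1.6 kcal/mol too large, which counts as a hit.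

The substituted carbon at nitrogen path is favoured over the substituted carbon at carbon path, of the paths computed, and the barrier in electronic energy above the separated molecules at ωB97M-V/def2-TZVP//B3LYP-D3(BJ)/def2-SVP in the gas phase of the substituted carbon at carbon path lies 2.4 kcal/mol above that of the substituted carbon at nitrogen path. A second pair of barriers sits beside these: the barrier in electronic energy above the separated molecules at B3LYP-D3(BJ)/def2-SVP in the gas phase on the substituted carbon at carbon path, 7.4 kcal/mol, is higher than that on the substituted carbon at nitrogen path, 4.5 kcal/mol. On the product side, the reaction energy in electronic energy between the separate, relaxed molecules of the two sides at ωB97M-V/def2-TZVP//B3LYP-D3(BJ)/def2-SVP in the gas phase on the substituted carbon at nitrogen path, -69.1 kcal/mol, is lower than that on the substituted carbon at carbon path, -65.5 kcal/mol.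

Next, the saddle points. Both paths pass through a transition state in which the reacting atoms form a ring of five atoms. Charges are IAO charges and bond orders are Wiberg bond orders in the IAO basis, at B3LYP-D3(BJ)/def2-SVP. The transition state is early in both paths. Bond by bond, C3-C7 has covered 27% of the way to its product bond order at the transition state of the substituted carbon at nitrogen path, and N6-C1 has covered 18% of the way to its product bond order. On the rival path, C3-C1 has covered 27% of the way to its product bond order at the transition state of the substituted carbon at carbon path, and N6-C7 has covered 24% of the way to its product bond order.

What about the charges on the four ring atoms that meet? The alkene carbons C7 and C1 carry -0.32 e on C7 at the transition state of the substituted carbon at nitrogen path and 0.06 e on C1. Over on the other path, C7 and C1 carry -0.29 e on C7 at the transition state of the substituted carbon at carbon path and 0.01 e on C1. Back on the nitrile imine, the charge on C3 at the transition state of the substituted carbon at nitrogen path, -0.14 e, and that at the transition state of the substituted carbon at carbon path, -0.15 e, are about the same. At the nitrogen terminus, the charge on N6 at the transition state of the substituted carbon at nitrogen path, -0.40 e, is more negative than that at the transition state of the substituted carbon at carbon path, -0.36 e.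

Does the charge on N6 at the transition state go along with the barrier here?

In this pair the lower barrier in electronic energy above the separated molecules at ωB97M-V/def2-TZVP//B3LYP-D3(BJ)/def2-SVP in the gas phase goes with the more negative charge on N6 at the transition state.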